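`C=C[C:3](=[CH2:8])[NH:2][CH:9](C=C)[NH2:1]`

At the saddle point the reacting atoms form a ring of six: N1, H1, C8, C3, N2 and C9. The ring can be traced in the labelled reactant `C=C[C:3](=[CH2:8])[NH:2][CH:9](C=C)[NH2:1]`. C9 carries two nitrogen atoms, the amino nitrogen N1 with its hydrogen H1 and the bridging nitrogen N2. N2 is in turn bonded to C3, and C3 bears the terminal methylene carbon C8. A vinyl group stands on C3 and another on C9; neither takes part in the bond changes.

Within this ring the hydrogen H1 passes from nitrogen to carbon. The bond H1-N1 breaks and the bond C8-H1 forms, which turns the methylene end into a methyl group. The bond N2-C9 breaks, so the molecule separates into two fragments. C9-N1 rises to a double bond, C3-N2 rises to a double bond, and C8-C3 drops to a single bond. The products are two imines, `[H]/[N:2]=[C:3](\[CH3:8])C=C` from the side of C3 and `[H]/[N:1]=[CH:9]/C=C` from the side of C9.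

How high is the barrier of this hydrogen transfer with cleavage, and what does the reaction energy come to? How does each number depend on the level at which the energy is evaluated? The saddle point and the minima on both sides were optimised at B3LYP-D3(BJ)/def2-SVP, and every other level is a single point on those structures. As a convention, what follows is electronic energy at B3LYP-D3(BJ)/def2-SVP in the gas phase wherever nothing else is named, with each barrier counted from the minimum at the reactant end of the path.

The calculation finds a 35.7 kcal/mol barrier in electronic energy above the minimum at the reactant end of the path at B3LYP-D3(BJ)/def2-SVP in the gas phase. The two imines lie at a reaction energy of 8.9 kcal/mol in electronic energy between the minima at the two ends of the path at B3LYP-D3(BJ)/def2-SVP in the gas phase. With the dispersion term left out, the climb comes out as a 37.5 kcal/mol barrier in electronic energy above the minimum at the reactant end of the path at B3LYP/def2-SVP//B3LYP-D3(BJ)/def2-SVP in the gas phase, beside a reaction energy of 8.6 kcal/mol in electronic energy between the minima at the two ends of the path at B3LYP/def2-SVP//B3LYP-D3(BJ)/def2-SVP in the gas phase. As for the correction itself, at B3LYP-D3(BJ)/def2-SVP, in electronic energy, the D3(BJ) dispersion term lowers the barrier, counted from the minimum at the reactant end of the path, by 1.8 kcal/mol.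

Next comes a level with another functional and another basis set, for which the computed values are a 43.5 kcal/mol barrier in electronic energy above the minimum at the reactant end of the path at M06-2X/def2-TZVP//B3LYP-D3(BJ)/def2-SVP in the gas phase and a reaction energy of 10.0 kcal/mol in electronic energy between the minima at the two ends of the path at M06-2X/def2-TZVP//B3LYP-D3(BJ)/def2-SVP in the gas phase. Against the level of the geometry, going from B3LYP-D3(BJ)/def2-SVP to M06-2X/def2-TZVP//B3LYP-D3(BJ)/def2-SVP, in electronic energy in the gas phase, raises the barrier, counted from the minimum at the reactant end of the path, by 7.8 kcal/mol. The remaining level yields a 43.5 kcal/mol barrier in electronic energy above the minimum at the reactant end of the path at ωB97M-V/def2-TZVP//B3LYP-D3(BJ)/def2-SVP in the gas phase, and for the fragmentation as a whole a reaction energy of 8.4 kcal/mol in electronic energy between the minima at the two ends of the path at ωB97M-V/def2-TZVP//B3LYP-D3(BJ)/def2-SVP in the gas phase. Here, going from B3LYP-D3(BJ)/def2-SVP to ωB97M-V/def2-TZVP//B3LYP-D3(BJ)/def2-SVP, in electronic energy in the gas phase, raises the barrier, counted from the minimum at the reactant end of the path, by 7.7 kcal/mol.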